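`O=C(O)CCCNCc1cc2cc[cH:4][c:6](-[c:8]3[cH:3]ccc4ccc[cH:1][c:5]43)[c:9]2[s:7]1`

We begin with the atoms flanking the bond C8-C6, which joins a naphthalene unit at C8 to a benzothiophene unit at C6: `O=C(O)CCCNCc1cc2cc[cH:4][c:6](-[c:8]3[cH:3]ccc4ccc[cH:1][c:5]43)[c:9]2[s:7]1`. Of the four atoms beside the axis, C3 bears a hydrogen, C5 belongs to a fused ring, C4 bears a hydrogen and C9 belongs to a fused ring. On the naphthalene side, C5 carries no hydrogen of its own, but the next ring carbon along carries H1, and that hydrogen points toward the benzothiophene unit. On the benzothiophene side, C9 is bonded directly to the sulfur S7, and C4 carries H4. At the far end of the thiophene ring, a methylene leads to an amine nitrogen, and a chain of methylenes runs on from there to a carboxylic acid. We set that tail aside, as it sits well away from the bond we are watching.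

What happens here is the passage of two joined aromatic rings through one plane. The bond C8-C6 serves as the axis, and the naphthalene unit turns about it against the benzothiophene unit. A neural network potential named OrbMol v2 yielded the energies and structures. We follow this turn from the starting form, through the top of the barrier, to the final form. Going through the plane brings C5 past C4 and C3 past C9. The passage with C5 facing C9 was not computed.

The drawing leaves several questions open on the board. How far do the ring planes come together? Which atoms meet on each edge, and at what distance? Does the axis stretch, and does the angle at C6 open? What does the whole passage cost, and do the end points differ in energy?

We take the overall shape first. At the top of the barrier the angle between the two ring planes comes to 10°; it is about 70° in the starting form and about 65° in the final form. The torsion angle C5-C8-C6-C9 is 165° at the top of the barrier. Now we go to the edges, where the rings pass each other. At the top of the barrier, where C5 meets C4, H1···H4 is down to 1.66 Å. On the edge where C3 faces C9, the closest contact at the top of the barrier is H3···S7 at 2.21 Å. From the edges we turn to the frame that holds them. C8-C6 measures 1.50 Å at the top of the barrier, against 1.49 Å in the starting form and 1.49 Å in the final form. The angle C8-C6-C9 reads 123° at the top of the barrier, against 121° in the starting form and 121° in the final form.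

Now we write the energies beside the shapes. Numbers mean gas-phase electronic energy, counted from the starting form. The passage costs a barrier of 18.8 kcal/mol. The path started from a single initial conformer. The end minus the start comes to 0.0 kcal/mol, and the two count as level. The potential was built to copy ωB97M-V/def2-TZVPD.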